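I start from what is drawn: `CO[C:9]1=[N:7][C@@H:1](c2ccccc2Cl)[CH2:2]1>>CO[C:9](/[N:7]=[CH:1]/c1ccccc1Cl)=[CH2:2]`. C9 carries a methoxy group and sits between N7 and C2. C1 carries a hydrogen and a chlorophenyl ring, its chlorine on the ring carbon next to the point of attachment. C2 is a methylene that links C9 and C1. N7 is double-bonded to C9 and single-bonded to C1. The ring of the reactant has four atoms.

Now the changes, one at a time. C2-C1 breaks. C2-C9 rises to a double bond. N7-C1 rises to a double bond. C9-N7 drops to a single bond. The product is an open chain, and the methoxy group stays on C9. As drawn, from left to right, this step is a four-electron ring opening of a 1-azetine.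

How high is the saddle point of this step? Which number do I quote as its barrier? Does that number move with the kind of energy, with the method, with the medium?

I fix my reference now: what follows is electronic energy at ωB97M-V/def2-TZVP on geometries from B3LYP-D3(BJ)/def2-SVP in the gas phase wherever nothing else is named, with each barrier counted from the reactant at its lowest located minimum. Bare electronic energy is my base. The climb comes out as a barrier of 35.8 kcal/mol in electronic energy above the reactant at its lowest located minimum at ωB97M-V/def2-TZVP//B3LYP-D3(BJ)/def2-SVP in the gas phase.

Next I go through the kinds of energy, one rung at a time. Zero-point energy is the vibrational energy a molecule retains even in its lowest vibrational state. I bring that term in and get a barrier of 33.9 kcal/mol in electronic energy with zero-point energy above the reactant at its lowest located minimum at ωB97M-V/def2-TZVP//B3LYP-D3(BJ)/def2-SVP in the gas phase. Enthalpy is my next rung, with a barrier of 34.0 kcal/mol in enthalpy above the reactant at its lowest located minimum at ωB97M-V/def2-TZVP//B3LYP-D3(BJ)/def2-SVP in the gas phase. Free energy comes after it, and I write down a barrier of 33.9 kcal/mol in free energy (harmonic, 1 atm) above the reactant at its lowest located minimum at ωB97M-V/def2-TZVP//B3LYP-D3(BJ)/def2-SVP in the gas phase. The low modes are one switch, and that one gives a barrier of 33.9 kcal/mol in free energy (low modes after Grimme, 1 atm) above the reactant at its lowest located minimum at ωB97M-V/def2-TZVP//B3LYP-D3(BJ)/def2-SVP in the gas phase. The standard state is the other switch, and that one gives a barrier of 33.9 kcal/mol in free energy (harmonic, 1 M) above the reactant at its lowest located minimum at ωB97M-V/def2-TZVP//B3LYP-D3(BJ)/def2-SVP in the gas phase. With both switches thrown, I settle on a barrier of 33.9 kcal/mol in free energy (low modes after Grimme, 1 M) above the reactant at its lowest located minimum at ωB97M-V/def2-TZVP//B3LYP-D3(BJ)/def2-SVP in the gas phase.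

That finishes the kinds of energy. I go back to electronic energy, keep the structures fixed and change the method. With the saddle point and the minima on both sides kept as optimised at B3LYP-D3(BJ)/def2-SVP, the barrier in electronic energy above the reactant at its lowest located minimum in the gas phase comes to 30.4 kcal/mol at B3LYP-D3(BJ)/def2-SVP, 29.1 kcal/mol at B3LYP-D3(BJ)/def2-TZVP, 35.5 kcal/mol at M06-2X/6-311+G(d,p), 33.1 kcal/mol at PBE0-D3(BJ)/def2-TZVP and 35.8 kcal/mol at ωB97M-V/def2-TZVP.

I take the geometry's own method as my reference for three shifts. I note that set against B3LYP-D3(BJ)/def2-SVP, B3LYP-D3(BJ)/def2-TZVP//B3LYP-D3(BJ)/def2-SVP lowers the barrier, counted from the reactant at its lowest located minimum, by 1.2 kcal/mol, both in electronic energy in the gas phase. Next, set against B3LYP-D3(BJ)/def2-SVP, PBE0-D3(BJ)/def2-TZVP//B3LYP-D3(BJ)/def2-SVP raises the barrier, counted from the reactant at its lowest located minimum, by 2.7 kcal/mol, both in electronic energy in the gas phase. Then, set against B3LYP-D3(BJ)/def2-SVP, M06-2X/6-311+G(d,p)//B3LYP-D3(BJ)/def2-SVP raises the barrier, counted from the reactant at its lowest located minimum, by 5.1 kcal/mol, both in electronic energy in the gas phase.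

The medium is my last variable. I stay on electronic energy and on the geometry's own method. First, going from the gas phase to a conductor-like polarizable continuum model of acetonitrile at B3LYP-D3(BJ)/def2-SVP, in electronic energy, moves the barrier, counted from the reactant at its lowest located minimum, by 0.5 kcal/mol, which counts as about the same. Second, going from the gas phase to the SMD (solvation model based on density) continuum model of acetonitrile at B3LYP-D3(BJ)/def2-SVP, in electronic energy, raises the barrier, counted from the reactant at its lowest located minimum, by 1.5 kcal/mol. Third, going from the gas phase to a conductor-like polarizable continuum model of toluene at B3LYP-D3(BJ)/def2-SVP, in electronic energy, moves the barrier, counted from the reactant at its lowest located minimum, by 0.3 kcal/mol, which counts as about the same.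

Now I follow the step to its end. The geometry's own method shows a reaction energy of 0.7 kcal/mol in electronic energy between the minima at the two ends of the path at B3LYP-D3(BJ)/def2-SVP in the gas phase. The step carries a reaction energy of 7.5 kcal/mol in electronic energy between the minima at the two ends of the path at ωB97M-V/def2-TZVP//B3LYP-D3(BJ)/def2-SVP in the gas phase.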